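We have two reactions on the board, and both use the same three-atom partner, `[CH:6]#[N+:9][O-:4]`, with C6 at one end and O4 at the other. The ring partner is `CO[C:2]1=[CH:3]C(=O)CCC1` in one reaction and `CCO[C:2]1=[CH:3]C(=O)CCC1` in the other. Each of these has a six-membered ring with a double bond between C2 and C3. C3 sits next to the ketone carbonyl, and C2 carries the alkoxy oxygen. C6-C2 forms and O4-C3 forms, and at the transition state the reacting atoms make a ring of five atoms. The one thing we change is the group on C2: methoxy in one member, ethoxy in the other. That group sits directly on an atom that gains a bond.

The forecaster reasoned that the extra methylene would be too remote to change the polarization of the double bond. It reasoned that the remaining lever would be the approach of C6 to C2, right beside the alkoxy group. The ethyl chain should rotate away from the incoming dipole, and it should still leave a slight compression at C2. The forecaster expected the two barriers to come out about the same, with methoxy marginally the lower.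

What follows is electronic energy at ωB97M-V/def2-TZVP on geometries from B3LYP-D3(BJ)/def2-SVP in the gas phase wherever nothing else is named, with each barrier counted from the separated molecules. The blind forecast that the two barriers would come out about the same does not hold: the barrier in electronic energy above the separated molecules at ωB97M-V/def2-TZVP//B3LYP-D3(BJ)/def2-SVP in the gas phase for the methoxy member, 23.8 kcal/mol, is lower than that for the ethoxy member, 25.7 kcal/mol. As to the size of the gap, the blind forecast of 0.3 kcal/mol for the gap between the two barriers in electronic energy above the separated molecules at ωB97M-V/def2-TZVP//B3LYP-D3(BJ)/def2-SVP in the gas phase came out 1.6 kcal/mol too small. Stepping from one member to the other, the barrier in electronic energy above the separated molecules at ωB97M-V/def2-TZVP//B3LYP-D3(BJ)/def2-SVP in the gas phase of the ethoxy member lies 1.9 kcal/mol above that of the methoxy member.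

Now we look at each transition state. The atom that carries the changed group is C2. The bond to ask about next is C6-C2, and then O4-C3. The bond orders are of Wiberg's kind, in the IAO basis, at B3LYP-D3(BJ)/def2-SVP. At the transition state of the methoxy member, C6-C2 is further along than O4-C3, and at the transition state of the ethoxy member, O4-C3 is less advanced than C6-C2. Setting the two structures side by side, the two members are about the same in the C6-C2 distance, the O4-C3 distance, the mean share of their change in bond order that the two forming bonds have made and the synchronicity, all at the transition state. On the place of the saddle point along the path, the transition state is early in both members.

Where the step ends, the reaction energy in electronic energy between the separate, relaxed molecules of the two sides at ωB97M-V/def2-TZVP//B3LYP-D3(BJ)/def2-SVP in the gas phase for the methoxy member, -32.6 kcal/mol, and that for the ethoxy member, -32.7 kcal/mol, are about the same. We close with the two barriers at the level of the geometries, where the barrier in electronic energy above the separated molecules at B3LYP-D3(BJ)/def2-SVP in the gas phase for the methoxy member, 18.7 kcal/mol, is lower than that for the ethoxy member, 20.9 kcal/mol.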